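I start with the ring in which the bonds change: at the saddle point, the reacting atoms form a ring of five atoms. I write the step down now: `Fc1cccc([N:1]=[N+:2]=[N-:8])c1.C[C:9](C)=[CH:7]OC(F)(F)F>>C[C:9]1(C)[N:8]=[N:2][N:1](c2cccc(F)c2)[C@@H:7]1OC(F)(F)F`. The ring holds N1, N2 and N8 of the azide, with C7 and C9 of the alkene.

The step drawn here, read from left to right, is a 1,3-dipolar cycloaddition of an azide to an alkene.

I read the structures next. N1 carries the fluorinated phenyl ring. C7 carries one hydrogen and the trifluoromethoxy group. C9 carries two methyl groups. Two bonds form. N1-C7 forms. N8-C9 forms. C7-C9 drops to a single bond. N1-N2 drops to a single bond.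

I fix the geometries now. The saddle point and the minima on both sides were optimised at B3LYP-D3(BJ)/def2-SVP. The levels M06-2X/def2-TZVP and ωB97M-V/def2-TZVP are single points on those geometries. Three questions stay open. What does each single-point level do to the barrier? How high is the barrier at each level? What reaction energy does each level give?

I settle the convention: energies are given in electronic energy at B3LYP-D3(BJ)/def2-SVP in the gas phase and a barrier is counted from the separated molecules, unless something else is named.

I take the shifts now, with M06-2X/def2-TZVP as the next level. With B3LYP-D3(BJ)/def2-SVP as the reference, M06-2X/def2-TZVP//B3LYP-D3(BJ)/def2-SVP gives a barrier, counted from the separated molecules, that is 9.8 kcal/mol higher, in electronic energy in the gas phase. I move on to ωB97M-V/def2-TZVP. With B3LYP-D3(BJ)/def2-SVP as the reference, ωB97M-V/def2-TZVP//B3LYP-D3(BJ)/def2-SVP gives a barrier, counted from the separated molecules, that is 6.5 kcal/mol higher, in electronic energy in the gas phase.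

Now I want the barriers themselves, in the same order. I begin at the reference, where the calculation gives a barrier of 15.3 kcal/mol above the separated molecules, in electronic energy at B3LYP-D3(BJ)/def2-SVP in the gas phase. Next I write down a barrier of 25.1 kcal/mol above the separated molecules, in electronic energy at M06-2X/def2-TZVP//B3LYP-D3(BJ)/def2-SVP in the gas phase. The third entry is a barrier of 21.8 kcal/mol above the separated molecules, in electronic energy at ωB97M-V/def2-TZVP//B3LYP-D3(BJ)/def2-SVP in the gas phase.

I turn to the two ends of the path. The reference entry is a reaction energy that comes to -30.8 kcal/mol between the separate, relaxed molecules of the two sides, in electronic energy at B3LYP-D3(BJ)/def2-SVP in the gas phase. Beside it I put a reaction energy that comes to -29.6 kcal/mol between the separate, relaxed molecules of the two sides, in electronic energy at M06-2X/def2-TZVP//B3LYP-D3(BJ)/def2-SVP in the gas phase. I finish with a reaction energy that comes to -34.2 kcal/mol between the separate, relaxed molecules of the two sides, in electronic energy at ωB97M-V/def2-TZVP//B3LYP-D3(BJ)/def2-SVP in the gas phase.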